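`O=[c:4]1[o:5][c:3](-c2ccccc2)[n:1][n:8]1-c1ccc(Br)cc1`

Two bonds have to break in this step, C3-O5 and N8-C4, and you can read both off the reaction as drawn: `O=[c:4]1[o:5][c:3](-c2ccccc2)[n:1][n:8]1-c1ccc(Br)cc1>>O=[C:4]=[O:5].Brc1ccc([N-:8][N+:1]#[C:3]c2ccccc2)cc1`. The step drawn here, read from left to right, is a loss of carbon dioxide from a 1,3,4-oxadiazol-2(3H)-one to a nitrile imine.

What do you have on the left? One molecule: a five-membered ring of two nitrogens, two carbons and one oxygen, with a carbonyl oxygen outside the ring. What do you have on the right? Two molecules: carbon dioxide, and an open chain of two nitrogens and one carbon with a ring at each end. Look at the ring oxygen O5. On the left it is bonded to C3 and to C4; on the right its bond to C3 is gone and it stays on C4 alone. Now take C4, the carbonyl carbon. Its bond to N8 is lost, C4-O5 rises to a double bond, and C4 becomes the centre of carbon dioxide, with O5 and the carbonyl oxygen as its two ends. And the chain? C3-N1 is drawn as a triple bond on the right. There N1 carries a formal positive charge and N8 a formal negative charge, while both are neutral in the ring. Which pairs of atoms are newly joined on the right? None: every bond there links two atoms already bonded on the left. What sits at the reacting atoms? C3 carries a phenyl group, and N8 carries a phenyl ring with a bromine para to N8.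

The level is B3LYP-D3(BJ)/def2-SVP in the gas phase, for geometries and harmonic frequencies too; the class is one in which one molecule becomes two; for both reaction energies the reactant side's energy is taken off the product side's: a difference between the separate, relaxed molecules of the two sides; 298.15 K, every species an ideal gas at 1 atm. This step has an electronic reaction energy of 43.5 kcal/mol; in free energy it stands at 26.9 kcal/mol: a correction of -16.6 kcal/mol. The entropy term alone comes to -14.0 kcal/mol: two molecules move and turn freely where one did, and what was vibration is now free motion; beside the entropy term stands -2.6 kcal/mol of zero-point energy and thermal enthalpy. Over 8,144 computed steps of every class in which one molecule becomes two (up to 24 non-hydrogen atoms), the corrections have their median at -15.1 kcal/mol; -17.1 kcal/mol to -13.3 kcal/mol holds four in five; without a class to go by, the estimate is the electronic reaction energy less 15.1 kcal/mol, give or take 2.0 kcal/mol. The margin is too narrow for some kinds of splitting, though, which take off about 18 kcal/mol. Within the class, over 111 counted steps, the correction has its median at -16.4 kcal/mol; -16.9 kcal/mol to -15.7 kcal/mol holds four of five; the step told here stands inside that range. The finer rule puts the reaction energy in free energy of a further step of the class at its electronic reaction energy less 16.4 kcal/mol, margin 0.7 kcal/mol, that range's farthest reach from its median; neither margin says how accurate a reaction energy is at this level: each measures the spread of the correction. This step by the coarser rule: 28.4 kcal/mol, against 26.9 kcal/mol from the calculation, a gap of 1.5 kcal/mol, inside that rule's margin of 2.0 kcal/mol. The class's rule on this step: 43.5 kcal/mol less 16.4 kcal/mol gives 27.1 kcal/mol, 0.2 kcal/mol from the computed 26.9 kcal/mol, inside the class's margin of 0.7 kcal/mol; of the two the class's rule lands nearer.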